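Start with the forecaster's first thought on seeing the structures, and look at them yourself as you do so. Here they are: `C[N-:4][N+:3]#[C:1]C(F)(F)F.CC(=O)N(C)[CH:8]=[CH2:9]>>CC(=O)N(C)[C@H:8]1[C:1](C(F)(F)F)=[N:3][N:4](C)[CH2:9]1`. The step drawn here, read from left to right, is a 1,3-dipolar cycloaddition of a nitrile imine to an alkene. Partner A is `C[N-:4][N+:3]#[C:1]C(F)(F)F`, which bears C1, N3 and N4, and partner B is `[CH2:9]=[CH:8]N(C)C(C)=O`, which bears C8 and C9.

What can you read off the drawing? C1 carries the trifluoromethyl group, N4 carries a methyl group, and C8 carries the amide nitrogen. C1-C8 and N4-C9 are the two new bonds, and they close a ring of five atoms: C1, N3, N4, C9 and C8. C8-C9 drops to a single bond, and a double bond joins C1 and N3 in the product.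

What would the trifluoromethyl group do? The forecaster reasoned that it would pull electron density out of the dipole and make C1 the electrophilic site. The amide nitrogen on C8 should make the alkene electron-rich, with its donor character greatest at C9. The forecaster judged the pairing of C1 with C8 and N4 with C9 to be the less natural one.

How high should the climb be, then? The forecaster expected a barrier above that of the best-matched pairing. It reasoned that a dipole with a trifluoromethyl group would still be very reactive and that the alkene would be activated. It assumed that the complex of the two partners would add some stabilisation to be given back on the way up.

And the new bonds at the saddle point? The forecaster argued that C1-C8 would be the tighter contact, because it would join the most electrophilic atom of the dipole to the alkene carbon that would become the better stabilised centre. It expected N4-C9 to be the looser contact, because N4 should be the less electrophilic end. The forecaster concluded that both forming bonds would still be longer than in the product and that the alkene would have only begun to pyramidalize. That should make the transition state early.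

Now turn to the calculation. The saddle point carries a single imaginary frequency of 331i cm-1. Take the carbon-carbon contact there: the optimised structure has a C1-C8 distance of 2.38 Å at the transition state, and the ring ends up with a C1-C8 distance of 1.52 Å at the product end of the path. The blind forecast of 2.25 Å for C1-C8 at the transition state proved 0.13 Å too short, which counts as a hit.

Now the other new bond. Here you find an N4-C9 distance of 2.30 Å, and the ring ends up with an N4-C9 distance of 1.47 Å at the product end of the path. The blind forecast of 2.50 Å for N4-C9 at the transition state proved 0.20 Å too long. The guess that C1-C8 would be the tighter contact does not hold: N4-C9 is the shorter of the two at the saddle point.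

How far have these bonds come? By bond order is meant the Wiberg bond order in the IAO basis, by charge the IAO charge, at B3LYP-D3(BJ)/def2-SVP. The saddle point shows a C1-C8 bond order of 0.24 at the transition state and an N4-C9 bond order of 0.25. The two forming bonds have made 25% of their change in bond order on average. The blind forecast that the transition state would be early holds: this is an early transition state. At the transition state, N4-C9 and C1-C8 are about equally far along, with a synchronicity of 0.97 at the transition state. Along the path the bonds change in one stage.

What of the bonds inside the two partners? The same structure has a C1-N3 bond order of 1.97 at the transition state, a C8-C9 bond order of 1.61 and an N4-N3 bond order of 1.53.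

Which way does charge move? Partner A has taken up 0.04 e of charge at the transition state, and partner B has given up 0.04 e of charge at the transition state. Next, the frontier orbitals. The gap from the HOMO of partner A to the LUMO of partner B at B3LYP-D3(BJ)/def2-SVP, 6.9 eV, is larger than the gap from the HOMO of partner B to the LUMO of partner A at B3LYP-D3(BJ)/def2-SVP, 4.6 eV.

What does all this cost? Energies are given in electronic energy at ωB97M-V/def2-TZVP//B3LYP-D3(BJ)/def2-SVP in the gas phase and a barrier is counted from the complex of the two partners, unless something else is named. Bending the partners into shape and letting them interact gives one balance: the 13.1 kcal/mol of electronic energy to distort partner A, the 10.0 kcal/mol of electronic energy to distort partner B and the electronic interaction energy of -18.5 kcal/mol between them add up to the barrier of 4.6 kcal/mol in electronic energy above the separated molecules at B3LYP-D3(BJ)/def2-SVP in the gas phase. Closing the ring comes with a -65.1 kcal/mol reaction energy at ωB97M-V/def2-TZVP//B3LYP-D3(BJ)/def2-SVP in the gas phase, in electronic energy, between the minima at the two ends of the path.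

And the climb you asked about at the start? The calculation arrives at a 13.0 kcal/mol barrier at ωB97M-V/def2-TZVP//B3LYP-D3(BJ)/def2-SVP in the gas phase, in electronic energy, above the complex of the two partners. The blind forecast of 12.0 kcal/mol for the barrier in electronic energy above the complex of the two partners at ωB97M-V/def2-TZVP//B3LYP-D3(BJ)/def2-SVP in the gas phase proved 1.0 kcal/mol too low, which counts as a hit.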